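`C[C@@H]1CCC[N:3]1[C@H:4](NC(=O)OC(C)(C)C)[C:6](=[O:2])[NH:7][c:1]1nccs1`

Watch the bond C6-N7, the amide link between the carbonyl carbon C6 and the nitrogen N7, in this molecule: `C[C@@H]1CCC[N:3]1[C@H:4](NC(=O)OC(C)(C)C)[C:6](=[O:2])[NH:7][c:1]1nccs1`. The step is a turn about the bond from carbon to nitrogen in an N-aryl amide. On one end of the axis sits C6, which holds the carbonyl oxygen O2 and the carbon C4. On the other end sits N7, which holds the hydrogen H7 and the carbon C1. C1 is a member of a thiazole ring, bonded inside that ring to a nitrogen and to a sulfur. C4 carries a hydrogen and two nitrogens. One is N3, the ring nitrogen of a pyrrolidine whose neighbouring ring carbon bears a methyl group. The other is the nitrogen of a carbamate, capped by a tert-butyl group. That gives you a thiazole on one flank of the amide and two nitrogen-bearing groups on the other. The neural network potential OrbMol v2 supplied both energies and geometries.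

What does the drawing leave open? Start and end are drawn alike, and you have to ask a few things of the shape. Which group holds the side of O2 at each end? How does N7 look at the top of the pass? Does the axis bond stretch as it turns? What happens between H7 and N3? Do the bonds flanking the axis stay still?

Take the ends first. The side of O2 is held by C1 in the first minimum and by H7 in the second minimum. Now follow the torsions across the axis. At the saddle point the torsion angle O2-C6-N7-H7 comes to 69°; it is about -175° in the first minimum and about 5° in the second minimum. The torsion O2-C6-N7-C1 reads -58° at the saddle point, against about 0° in the first minimum and about 165° in the second minimum. At the saddle point both groups on N7 lean toward O2, one on each face of the carbonyl plane. At the saddle point the sum of the three bond angles at N7 comes to about 340°; it is 360° in the first minimum and 357° in the second minimum. C6-N7 goes from 1.36 Å in the first minimum to 1.45 Å in the transition structure and to 1.37 Å in the second minimum. C6-C4 reads 1.52 Å at the transition state, against 1.53 Å in the first minimum and 1.53 Å in the second minimum. The potential was built to copy ωB97M-V/def2-TZVPD. The distance H7···N3 measures 3.9 Å in the transition state, against 2.3 Å in the first minimum and 3.9 Å in the second minimum. At the transition state the torsion angle N3-C4-C6-O2 comes to 102°; it is about 140° in the first minimum and about 110° in the second minimum. A turn about C4-C6 comes with the motion, and a turn about N7-C1 comes with the motion.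

That is the shape at the three points. What does the passage cost? The measure is gas-phase electronic energy, from the starting minimum. The path crosses a saddle point 20.3 kcal/mol above the start. The barrier comes from one initial conformer. The step ends 7.4 kcal/mol above its start. From the second minimum the molecule meets a return barrier of 12.9 kcal/mol. Just one of the two ways over the top was followed.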